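Question: how high is the barrier of the step `[CH:1]#[N+:9][NH-:4].CN(C)C(=O)[CH:3]=[C:5](C)C>>CN(C)C(=O)[C@H:3]1[NH:4][N:9]=[CH:1][C:5]1(C)C`, and what does that number stand for?

C5 carries two methyl groups, and C3 carries one hydrogen and the dimethylamide group; C5-C3 is the double bond between them. In the other molecule C1 is a terminal carbon with one hydrogen, triple-bonded to N9, which holds the formal positive charge. N4 holds the formal negative charge and one hydrogen. C1-C5 and N4-C3 form, and C5 becomes a quaternary carbon. The product has a five-membered ring.

The step drawn here, read from left to right, is a 1,3-dipolar cycloaddition of a nitrile imine to an alkene.

The forecaster reasoned that forming a quaternary carbon at C5 would cost energy. It thought the dimethylamide group only a modest acceptor. It expected a barrier above that of an unhindered alkene. It reasoned that the high reactivity of the dipole would hold the barrier in check. For the overall change, the forecaster reasoned that two pi bonds would become two sigma bonds and that the high-energy dipole would be relieved. The step should therefore release energy. It expected the loss of amide-alkene conjugation and the quaternary centre at C5 to temper that gain.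

The saddle point in question has the amide carbonyl group s-cis to the reacting C5-C3 double bond, with the reacting atoms in a ring of five atoms.

The setting, unless another is named: electronic energy, ωB97M-V/def2-TZVP//B3LYP-D3(BJ)/def2-SVP, the gas phase, with a barrier measured from the separated molecules.

For the bare electronic energy the calculation has a 7.5 kcal/mol barrier in electronic energy above the separated molecules at ωB97M-V/def2-TZVP//B3LYP-D3(BJ)/def2-SVP in the gas phase. On the height of this climb, the blind forecast of 14.0 kcal/mol for the barrier in electronic energy above the separated molecules at ωB97M-V/def2-TZVP//B3LYP-D3(BJ)/def2-SVP in the gas phase turned out 6.5 kcal/mol too high.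

Each further kind of energy puts another number on the same saddle point. With zero-point energy included, the calculation arrives at a 9.1 kcal/mol barrier in electronic energy with zero-point energy above the separated molecules at ωB97M-V/def2-TZVP//B3LYP-D3(BJ)/def2-SVP in the gas phase. Enthalpy comes next, with an 8.3 kcal/mol barrier in enthalpy above the separated molecules at ωB97M-V/def2-TZVP//B3LYP-D3(BJ)/def2-SVP in the gas phase. The free energy stands at a 21.4 kcal/mol barrier in free energy (harmonic, 1 atm) above the separated molecules at ωB97M-V/def2-TZVP//B3LYP-D3(BJ)/def2-SVP in the gas phase. Going from electronic energy to free energy (harmonic, 1 atm) at B3LYP-D3(BJ)/def2-SVP in the gas phase raises the barrier, counted from the separated molecules, by 13.9 kcal/mol. The treatment of the low modes leads to a 21.6 kcal/mol barrier in free energy (low modes after Grimme, 1 atm) above the separated molecules at ωB97M-V/def2-TZVP//B3LYP-D3(BJ)/def2-SVP in the gas phase.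

The standard state of a free energy is the reference concentration at which each species is taken, and for dissolved species that reference is a fixed molarity rather than a gas pressure. With the molar standard state, the harmonic treatment comes to a 19.5 kcal/mol barrier in free energy (harmonic, 1 M) above the separated molecules at ωB97M-V/def2-TZVP//B3LYP-D3(BJ)/def2-SVP in the gas phase. The low-mode treatment on that same standard state stands at a 19.7 kcal/mol barrier in free energy (low modes after Grimme, 1 M) above the separated molecules at ωB97M-V/def2-TZVP//B3LYP-D3(BJ)/def2-SVP in the gas phase.

The path closes with a reaction energy of -56.8 kcal/mol in electronic energy between the minima at the two ends of the path at ωB97M-V/def2-TZVP//B3LYP-D3(BJ)/def2-SVP in the gas phase. A second value is a reaction energy of -47.0 kcal/mol in electronic energy between the minima at the two ends of the path at B3LYP-D3(BJ)/def2-SVP in the gas phase. The separated sides come to a reaction energy of -65.7 kcal/mol in electronic energy between the separate, relaxed molecules of the two sides at ωB97M-V/def2-TZVP//B3LYP-D3(BJ)/def2-SVP in the gas phase. The blind forecast of -48.0 kcal/mol for the reaction energy in electronic energy between the separate, relaxed molecules of the two sides at ωB97M-V/def2-TZVP//B3LYP-D3(BJ)/def2-SVP in the gas phase turned out 17.7 kcal/mol too high.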